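`CO[C:7]1=[C:4](C=O)[C@H:1]2CC[C@@H:3]1[C:2]2=[O:9]>>CO[C:7]1=[CH:3]CC[CH:1]=[C:4]1C=O.[C-:2]#[O+:9]`

`CO[C:7]1=[C:4](C2CC2)[C@@H:1]2CC[C@H:3]1[C:2]2=[O:9]>>CO[C:7]1=[CH:3]CC[CH:1]=[C:4]1C1CC1.[C-:2]#[O+:9]`

Taken from left to right as drawn, the one reaction is a cheletropic loss of carbon monoxide from a cyclic ketone to a diene and so is the other.

Same in both the formyl member and the cyclopropyl member: the left-hand side is one molecule, a bicyclic ketone whose carbonyl carbon C2 bridges C1 and C3, with O9 double-bonded to C2. C1 and C3 are also linked through two methylene carbons, and through C4 and C7, which share a double bond. C7 carries a methoxy group. The right-hand side is two molecules. One is a six-membered ring diene. The other is carbon monoxide, made of C2 and O9.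

Now the bonds, once for both members. C1-C2 breaks and C3-C2 breaks, so C2 ends up with no link to the ring. C4-C7 drops to a single bond. C1-C4 rises to a double bond, and so does C7-C3: these two are the double bonds of the diene. C2-O9 rises to a triple bond.

The one group changed is the substituent on C4: formyl in the formyl member, cyclopropyl in the cyclopropyl member. It stands on C4 on each side, directly on an atom whose bonds change. On the left-hand side, C1 lies between C4 and C2.

Both reaction energies are defined alike: the difference between the separate, relaxed molecules of the two sides, with the left-hand side subtracted; two reaction energies within 1.0 kcal/mol of each other are too close to call; otherwise the more negative one is named as the lower; the reaction energies compared come from the single level B3LYP-D3(BJ)/def2-SVP, for the gas phase; structures are not part of the comparison: reactants and products are those of B3LYP-D3(BJ)/def2-SVP, and so are the harmonic frequencies; each free energy is that of ideal gases at 1 atm and 298.15 K; both reactions split one molecule into two; the entropy gained with the new free motion enters only the free energy, with a minus sign.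

The formyl member's reaction energy in electronic energy amounts to 12.8 kcal/mol, the cyclopropyl member's to 9.3 kcal/mol: the cyclopropyl member is lower in reaction energy by 3.5 kcal/mol.

For the reaction energy in free energy the calculation returns -2.1 kcal/mol for the formyl member and -4.9 kcal/mol for the cyclopropyl member, so that the cyclopropyl member lies 2.8 kcal/mol lower.

On paper, the cyclopropyl member's reaction forwards and the formyl member's backwards add up to an exchange, whose energy is the cyclopropyl member's reaction energy less the formyl member's.

The formyl member's reaction energy shifts by -14.9 kcal/mol between electronic energy and free energy; the cyclopropyl member's shifts by -14.2 kcal/mol: the difference goes from -3.5 kcal/mol to -2.8 kcal/mol, a change of 0.7 kcal/mol.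

From 264 reactions of this class 320 pairs were formed and counted: a reaction energy shifts by 14.8 kcal/mol in the median, a difference by 0.3 kcal/mol (sizes only); eight in ten differences change by 0.7 kcal/mol at most; of 192 pairs with a lower member in electronic energy, that member is still the lower in free energy in 163, the other one in none, and the call is too close in 29; this pair was itself counted.

In the case of one more pair from this class, the difference in electronic energy is kept as the estimate in free energy, with 0.7 kcal/mol either way covering eight cases out of ten; the ranking is kept in 163 of 192 ranked pairs; the 0.3 kcal/mol of a difference compares with 14.8 kcal/mol for a reaction energy on its own: at least double; the accuracy of the harmonic treatment is not what these counts test.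

This pair's own difference changes by 0.7 kcal/mol between the two settings, within the rule's 0.7 kcal/mol; the ranking is the same both times: the cyclopropyl member lies lower in electronic energy and in free energy.

How often such an estimate holds was counted on some computed cases of the class; for further cases it may hold less often.

The electronic reaction energies are better taken from ωB97M-V/def2-TZVP, which on the same geometries gives +7.5 kcal/mol for the formyl member and +5.5 kcal/mol for the cyclopropyl member.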